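The starting molecule is an enol: a terminal methylene carbon is double-bonded to a carbon that carries a hydroxyl group and an alkyne, and the far end of the alkyne bears a methoxy group. In the product the hydroxyl group sits one carbon further along, on an allene. The labelled reaction is `C=[C:4]([C:8]#[C:6]OC)[OH:9]>>C=[C:4]=[C:8](/[C-:6]=[O+]\C)[OH:9]`. O9-C8 forms and C4-O9 breaks.

Reactant end of the path, transition state, product end: in that order, the labelled atoms' IAO charges, at B3LYP-D3(BJ)/def2-SVP, in e: C6 0.15, -0.08, -0.03; C8 -0.18, -0.02, 0.12; O9 -0.46, -0.39, -0.47; C4 0.21, 0.22, -0.01.

C6 is the alkyne carbon bonded to the methoxy oxygen, and in the product it is drawn with a formal negative charge next to a positively charged oxygen. The calculation finds that among the labelled atoms C6 has become more negative by 0.23 e on the way to the transition state, more than any other. C8 is the alkyne carbon attached to the enol carbon C4, the atom at which the hydroxyl oxygen O9 arrives. By the computed charges, the largest shift toward positive charge among the labelled atoms on the way to the transition state is C8's: 0.16 e. By the transition state about half of the shift in charge on the labelled atoms has taken place.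

Bond by bond, the Wiberg order (IAO basis, at B3LYP-D3(BJ)/def2-SVP) at the reactant end of the path, the transition state, the product end: O9-C8 0.03, 0.68, 1.04; C4-O9 1.05, 0.52, 0.12; C6-C8 2.60, 1.60, 1.14; C4-C8 1.10, 1.31, 1.65.

The hydroxyl oxygen O9 is tied to both of its carbon neighbours in a three-membered ring at the transition state. A synchronicity of 1 would mean that the bonds that form or break (O9-C8 and C4-O9) have all gone through the same share of their change in bond order at the transition state; it is 0.93, and the bonds that only change their order are not counted in it.

C8 is drawn with a triple bond in the alkyne, and in the product with a double bond to C4 and single bonds to O9 and C6, while the bond from C6 to the methoxy oxygen goes from single to double. Added up over the changing bonds that end at one atom, the Wiberg orders at the reactant end of the path, at the transition state and at the product end come to: C8 (O9-C8, C6-C8 and C4-C8): 3.73, 3.59, 3.83, lowest at the transition state.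

For this hop of the hydroxyl group from C4 to C8 the computed path has a barrier in electronic energy above the minimum at the reactant end of the path at ωB97M-V/def2-TZVP//B3LYP-D3(BJ)/def2-SVP in the gas phase that comes to 87.6 kcal/mol.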